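How high is the barrier for this step, and what exactly does that number mean?

Start with the drawing: `CC[CH:5](CC)[C:3](=O)[N:4]=[N+:9]=[N-:6]>>CC[CH:5](CC)[N:4]=[C:3]=O.[N:9]#[N:6]`. On the left, C3 is a carbonyl carbon bonded to C5 and to N4. C5 carries two ethyl groups and a hydrogen, and N4 heads the chain of three nitrogens N4, N9 and N6. On the right, C5 sits on N4, C3 keeps its oxygen, and N9 and N6 stand apart as dinitrogen. So the C5-N4 bond forms, the C5-C3 and N4-N9 bonds break, C3-N4 rises to a double bond, and N9-N6 rises to a triple bond.

The step drawn here, read from left to right, is a Curtius rearrangement.

The forecaster reasoned that these bonds would all change in one transition state. It reasoned that the two ethyl branches on C5 would ease the migration of that carbon. The forecaster argued that the azide nitrogen-nitrogen bond would still have to break largely before the new carbon-nitrogen bond formed. It judged that an acyl azide should decompose on heating and stay intact at room temperature. For the whole step, the forecaster reasoned that the strong triple bond of dinitrogen would supply the drive. It expected the isocyanate to be stabilised as well, and it thought the new carbon-nitrogen bond would repay the lost carbon-carbon bond.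

Now to your question. One saddle point can carry several barrier numbers, all of them correct, so the convention comes before the value.

Barriers are counted from the reactant at its lowest located minimum; unless something else is named they are given in electronic energy, in the gas phase, at ωB97M-V/def2-TZVP//B3LYP-D3(BJ)/def2-SVP.

On that convention, the calculation arrives at a barrier in electronic energy above the reactant at its lowest located minimum at ωB97M-V/def2-TZVP//B3LYP-D3(BJ)/def2-SVP in the gas phase that comes to 25.6 kcal/mol.

The blind forecast of 27.0 kcal/mol for the barrier in electronic energy above the reactant at its lowest located minimum at ωB97M-V/def2-TZVP//B3LYP-D3(BJ)/def2-SVP in the gas phase was 1.4 kcal/mol too high, which counts as a hit.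

Next, the starting point. The path from the saddle point ends in a minimum on the reactant side, and that minimum is a starting point of its own. Here the path supplies a barrier in electronic energy above the minimum at the reactant end of the path at ωB97M-V/def2-TZVP//B3LYP-D3(BJ)/def2-SVP in the gas phase that comes to 25.6 kcal/mol.

Then comes the method, with the geometries kept fixed. On the geometries optimised at B3LYP-D3(BJ)/def2-SVP, the saddle point's and those of the minima on both sides, the barrier in electronic energy above the reactant at its lowest located minimum in the gas phase comes to 33.4 kcal/mol at B3LYP-D3(BJ)/def2-SVP, 28.8 kcal/mol at B3LYP/6-31G(d), 28.9 kcal/mol at B3LYP-D3(BJ)/6-31G(d), 36.1 kcal/mol at ωB97X-D/def2-SVP and 25.6 kcal/mol at ωB97M-V/def2-TZVP.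

Each of these can also be read as a shift from the level of the geometries. In electronic energy in the gas phase, the change from B3LYP-D3(BJ)/def2-SVP to B3LYP/6-31G(d)//B3LYP-D3(BJ)/def2-SVP lowers the barrier, counted from the reactant at its lowest located minimum, by 4.6 kcal/mol. In electronic energy in the gas phase, the change from B3LYP-D3(BJ)/def2-SVP to B3LYP-D3(BJ)/6-31G(d)//B3LYP-D3(BJ)/def2-SVP lowers the barrier, counted from the reactant at its lowest located minimum, by 4.5 kcal/mol. In electronic energy in the gas phase, the change from B3LYP-D3(BJ)/def2-SVP to ωB97X-D/def2-SVP//B3LYP-D3(BJ)/def2-SVP raises the barrier, counted from the reactant at its lowest located minimum, by 2.8 kcal/mol.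

Two solvents, each with two continuum models, come last. Going from the gas phase to a conductor-like polarizable continuum model of acetonitrile at B3LYP-D3(BJ)/def2-SVP, in electronic energy, lowers the barrier, counted from the reactant at its lowest located minimum, by 1.2 kcal/mol. Going from the gas phase to the SMD (solvation model based on density) continuum model of acetonitrile at B3LYP-D3(BJ)/def2-SVP, in electronic energy, moves the barrier, counted from the reactant at its lowest located minimum, by 0.7 kcal/mol, which counts as about the same. Going from the gas phase to a conductor-like polarizable continuum model of toluene at B3LYP-D3(BJ)/def2-SVP, in electronic energy, moves the barrier, counted from the reactant at its lowest located minimum, by 0.7 kcal/mol, which counts as about the same. Going from the gas phase to the SMD (solvation model based on density) continuum model of toluene at B3LYP-D3(BJ)/def2-SVP, in electronic energy, moves the barrier, counted from the reactant at its lowest located minimum, by 0.2 kcal/mol, which counts as about the same.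

That leaves where the step leads. Along the path, the calculation has a reaction energy of -55.0 kcal/mol in electronic energy between the minima at the two ends of the path at ωB97M-V/def2-TZVP//B3LYP-D3(BJ)/def2-SVP in the gas phase. Beside it stands a reaction energy of -54.0 kcal/mol in electronic energy between the separate, relaxed molecules of the two sides at ωB97M-V/def2-TZVP//B3LYP-D3(BJ)/def2-SVP in the gas phase. A further figure for the path is a reaction energy of -47.5 kcal/mol in electronic energy between the minima at the two ends of the path at B3LYP-D3(BJ)/def2-SVP in the gas phase.

The blind forecast of -42.0 kcal/mol for the reaction energy in electronic energy between the separate, relaxed molecules of the two sides at ωB97M-V/def2-TZVP//B3LYP-D3(BJ)/def2-SVP in the gas phase was 12.0 kcal/mol too high.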